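`C[C:1]#[N+:9][C-:3](c1ccc(Cl)cc1)/[CH:5]=[C:8](/C)[CH3:4]`

Look at the left-hand structure with me. C1 carries a methyl group and is triple-bonded to N9, which bears the formal positive charge. On the other side of N9 stands C3, with the formal negative charge and a chlorophenyl group, and C3 is also bonded to C5. C5 carries one hydrogen and is double-bonded to C8. What sits on C8? Two methyl groups, and one of them is the C4 methyl group, which holds H4.

Here is the reaction as drawn: `C[C:1]#[N+:9][C-:3](c1ccc(Cl)cc1)/[CH:5]=[C:8](/C)[CH3:4]>>C/[CH:1]=[N:9]/[C:3](c1ccc(Cl)cc1)=[CH:5]\[C:8](C)=[CH2:4]`. Which bonds must change? H4-C4 breaks and H4-C1 forms. Along the carbon chain, C4-C8 rises to a double bond, C8-C5 drops to a single bond and C5-C3 rises to a double bond, while at the nitrile end C1-N9 drops from a triple to a double bond. The step drawn here, read from left to right, is a [1,6] shift of hydrogen from a methyl group, cis to the dipole on the far carbon of the vinyl group, to the nitrile carbon of a C-vinyl nitrile ylide, giving a 2-azatriene.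

So how high is the barrier, and is that one number? From which point do you count it, and what happens to it when you keep the geometries and change the method for the energy? Let us settle the terms: the level is ωB97M-V/def2-TZVP//B3LYP-D3(BJ)/def2-SVP in the gas phase, the energies are given in electronic energy and a barrier is counted from the reactant at its lowest located minimum, unless something else is named. Counted in that way, this step has a 14.2 kcal/mol barrier at ωB97M-V/def2-TZVP//B3LYP-D3(BJ)/def2-SVP in the gas phase, in electronic energy, above the reactant at its lowest located minimum.

Now change the starting point. You can also begin at the minimum that the path itself reaches on the reactant side. From there, the calculation has a 14.3 kcal/mol barrier at ωB97M-V/def2-TZVP//B3LYP-D3(BJ)/def2-SVP in the gas phase, in electronic energy, above the minimum at the reactant end of the path.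

What about the method? Set the values side by side: the barrier in electronic energy above the reactant at its lowest located minimum in the gas phase, always with the saddle point and the minima on both sides as optimised at B3LYP-D3(BJ)/def2-SVP, comes to 10.7 kcal/mol at B3LYP-D3(BJ)/def2-SVP, 13.4 kcal/mol at M06-2X/6-31G(d), 10.2 kcal/mol at PBE0-D3(BJ)/def2-TZVP, 12.0 kcal/mol at ωB97X-D/def2-SVP and 14.2 kcal/mol at ωB97M-V/def2-TZVP. How does each one compare with the method that produced the geometries? Take them one at a time. In electronic energy in the gas phase, the change from B3LYP-D3(BJ)/def2-SVP to M06-2X/6-31G(d)//B3LYP-D3(BJ)/def2-SVP raises the barrier, counted from the reactant at its lowest located minimum, by 2.7 kcal/mol. Next, in electronic energy in the gas phase, the change from B3LYP-D3(BJ)/def2-SVP to ωB97X-D/def2-SVP//B3LYP-D3(BJ)/def2-SVP raises the barrier, counted from the reactant at its lowest located minimum, by 1.3 kcal/mol. Then, in electronic energy in the gas phase, the change from B3LYP-D3(BJ)/def2-SVP to PBE0-D3(BJ)/def2-TZVP//B3LYP-D3(BJ)/def2-SVP moves the barrier, counted from the reactant at its lowest located minimum, by 0.5 kcal/mol: the two values count as about the same.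

Where does the step lead? It leads to `[CH2:4]=[C:8](C)/[CH:5]=[C:3](\[N:9]=[CH:1]\C)c1ccc(Cl)cc1`, with the former H4 on C1 and with C4 as a methylene end on C8. The path has a reaction energy of -16.0 kcal/mol at B3LYP-D3(BJ)/def2-SVP in the gas phase, in electronic energy, between the minima at the two ends of the path. It also has a reaction energy of -21.9 kcal/mol at ωB97M-V/def2-TZVP//B3LYP-D3(BJ)/def2-SVP in the gas phase, in electronic energy, between the minima at the two ends of the path.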